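At the transition state of this step, which of the two new carbon-carbon bonds is the shorter?

The step as drawn is `O=[C:1]=[C:7](F)F.COC(=O)C[C:3]#[C:2]C>>COC(=O)C[C:3]1=[C:2](C)[C:1](=O)[C:7]1(F)F`.

The step drawn here, read from left to right, is a [2+2] cycloaddition of a ketene with an alkyne to a cyclobutenone.

Partner A is `O=[C:1]=[C:7](F)F`, which bears C1 and C7, and partner B is `C[C:2]#[C:3]CC(=O)OC`, which bears C2 and C3.

The structures settle what has to change. C1 is the carbonyl carbon of partner A and is double-bonded to C7, which bears two fluorines. C2 carries a methyl group, and C3 carries a methylene group attached to the methyl ester group. C7-C3 forms and C1-C2 forms. C7-C1 drops to a single bond, and the triple bond C2-C3 ends as a double bond. The product contains a four-membered ring.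

So how do the new bonds stand at the saddle point? In the optimised structure, C1-C2 at the transition state, 1.91 Å, is shorter than C7-C3, 2.72 Å.

Does the bonding tell the same story as the distances? The charges are IAO charges and the bond orders are of Wiberg's kind, in the IAO basis, at B3LYP-D3(BJ)/def2-SVP. Here C1-C2 has covered 36% of the way to its product bond order at the transition state, and C7-C3 has covered 8% of the way to its product bond order. Along the path C7-C3 lags behind C1-C2.

And the two bonds that the partners bring with them? The calculation has a bond order of 1.48 for C7-C1 at the transition state and a bond order of 2.34 for C2-C3.

Is there a resting point on the way to the ring? The path runs in two stages through a single transition state, with no minimum between them.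

Where does that saddle point lie between the two ends? This is an early transition state, and the two forming bonds have made 22% of their change in bond order on average at the transition state.

Which partner supplies the electrons? Partner B has given up 0.28 e of charge at the transition state, and partner A has taken up 0.28 e of charge at the transition state.

And the frontier orbitals? The gap from the HOMO of partner A to the LUMO of partner B at B3LYP-D3(BJ)/def2-SVP, 6.8 eV, is larger than the gap from the HOMO of partner B to the LUMO of partner A at B3LYP-D3(BJ)/def2-SVP, 4.1 eV.

The energies come next. The setting, unless another is named: free energy (harmonic, 1 M), ωB97M-V/def2-TZVP//B3LYP-D3(BJ)/def2-SVP, the gas phase, with a barrier measured from the complex of the two partners.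

What does it cost to bend each partner into shape? In the calculation, the electronic distortion energy of partner A at B3LYP-D3(BJ)/def2-SVP in the gas phase, 17.0 kcal/mol, is larger than that of partner B, 4.6 kcal/mol. Against that stands an electronic interaction energy of -22.5 kcal/mol between the two distorted partners at the transition state at B3LYP-D3(BJ)/def2-SVP in the gas phase.

How high is the climb to the saddle point? The computed answer is a barrier of 12.4 kcal/mol at ωB97M-V/def2-TZVP//B3LYP-D3(BJ)/def2-SVP in the gas phase, in free energy (harmonic, 1 M), above the complex of the two partners.

Where does the step end? Its close comes with a -63.5 kcal/mol reaction energy at ωB97M-V/def2-TZVP//B3LYP-D3(BJ)/def2-SVP in the gas phase, in free energy (harmonic, 1 M), between the minima at the two ends of the path.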